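Before any calculation, the forecaster could see the drawing and the list of bonds that change, and could see no energy and no distance. The step as drawn runs `CC(=O)N1[CH2:4][CH:9]=[C:3](c2cccc(C(F)(F)F)c2)[CH2:8]1>>CC(=O)n1[cH:4][cH:9][c:3](-c2cccc(C(F)(F)F)c2)[cH:8]1.[H][H]`. As drawn, from left to right, this step is a loss of dihydrogen from a five-membered ring (a 1,4-elimination across the ring).

Read from the left, the ring has five atoms: the nitrogen, C4, C9, C3 and C8. The nitrogen carries an acetyl group. C3 carries an aryl ring with a trifluoromethyl group on it. C9 and C3 share the ring double bond. C4 and C8 are the two methylene carbons on either side of the nitrogen, with H4 on C4 and H8 on C8. The drawing demands that H4-C4 and C8-H8 break and that H4-H8 forms. In the ring on the right, C4-C9 rises to a double bond, C3-C8 rises to a double bond and C9-C3 drops to a single bond. The acetyl group and the aryl ring stay where they were.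

The forecaster pictured one smooth motion in which H4 and H8 leave their carbons together and close on each other. The forecaster reasoned that this motion should be hard by nature. The departing hydrogens would have to pass through a tight cyclic arrangement. Both carbon-hydrogen bonds would have to stretch substantially before the new bond had gained much strength. The forecaster thought the acetyl group should draw on the nitrogen lone pair and lift the barrier slightly. It judged the aryl group on C3 too remote to matter, but was mistaken to call it remote, since the group sits directly on the reacting double bond. The forecaster inferred a figure for the free-energy barrier from these arguments alone. At the transition state, H4-C4 should be clearly stretched beyond its normal length. H4-H8 should still be longer than in free dihydrogen. Both carbon-hydrogen bonds should break to an equal degree, so the transition state should sit midway along the path.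

Now the calculation, beginning with the distances. The optimised reactant carries H4-C4 at 1.11 Å at the reactant end of the path and C8-H8 at 1.11 Å. The computed transition state has H4-C4 at 1.53 Å at the transition state, and the forecast of 1.45 Å for H4-C4 is 0.08 Å shorter than the calculated value and counts as a hit. On the other methylene carbon, the same structure shows C8-H8 at 1.49 Å. C8-H8 at the transition state, 1.49 Å, is shorter than H4-C4, 1.53 Å. Between the two departing hydrogens stands H4-H8 at 1.09 Å at the transition state, and the forecast of 1.00 Å for H4-H8 is 0.09 Å shorter than the calculated value and counts as a hit. The path ends with H4-H8 at 0.76 Å at the product end of the path.

Distances alone leave the bonding open, and so the next thing to read is the bond orders. Bond orders are Wiberg bond orders in the IAO basis and charges are IAO charges, at B3LYP-D3(BJ)/def2-SVP. The two bonds being broken stand as H4-C4 with a bond order of 0.46 at the transition state and C8-H8 with a bond order of 0.48. The new bond stands as H4-H8 with a bond order of 0.41. And the ring itself? It shows C4-C9 with a bond order of 1.25, C3-C8 with a bond order of 1.20 and C9-C3 with a bond order of 1.55. On the departing hydrogens, the charge runs from 0.13 e on H4 at the reactant end of the path to -0.01 e on H4 at the transition state. Its partner runs from 0.14 e on H8 at the reactant end of the path to 0.00 e on H8 at the transition state.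

What does the motion look like as a whole? In the calculation, the path runs in one stage, and along the path H4-C4 and C8-H8 change together. Likewise, along the path H4-C4 and H4-H8 change together. How far have the bonds come at the top? H4-C4 has covered 50% of the way to its product bond order at the transition state, and C8-H8 has covered 48% of the way to its product bond order. H4-H8 has covered 41% of the way to its product bond order. On average the three forming and breaking bonds stand at 46% of their change in bond order. The blind forecast that the transition state would be central holds: this is a central transition state.

That leaves the price of the step. For the energies that come now, unless the sentence names something else, read every energy as free energy (harmonic, 1 M) at ωB97X-D/def2-TZVP on geometries from B3LYP-D3(BJ)/def2-SVP in the gas phase and every barrier as measured from the minimum at the reactant end of the path. The step comes with an 8.0 kcal/mol reaction energy at ωB97X-D/def2-TZVP//B3LYP-D3(BJ)/def2-SVP in the gas phase, in free energy (harmonic, 1 M), between the minima at the two ends of the path. Then comes the climb itself, tried with several methods on the same geometries. The barrier in free energy (harmonic, 1 M) above the minimum at the reactant end of the path in the gas phase, always with the saddle point and the minima on both sides as optimised at B3LYP-D3(BJ)/def2-SVP, comes to 53.8 kcal/mol at B3LYP-D3(BJ)/def2-SVP, 54.5 kcal/mol at B3LYP-D3(BJ)/def2-TZVP, 59.0 kcal/mol at M06-2X/6-31G(d), 58.5 kcal/mol at ωB97X-D/6-311+G(d,p) and 58.2 kcal/mol at ωB97X-D/def2-TZVP. The blind forecast of 44.0 kcal/mol for the barrier in free energy (harmonic, 1 M) above the minimum at the reactant end of the path at ωB97X-D/def2-TZVP//B3LYP-D3(BJ)/def2-SVP in the gas phase lies 14.2 kcal/mol under the calculated value.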